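The path begins at the reactant end, before any bond has started to change, with two partners that share no bond. The reaction as drawn is `[CH:1]#[N+:9][NH-:5].C/[CH:2]=[CH:3]\C#N>>C[C@@H:2]1[NH:5][N:9]=[CH:1][C@@H:3]1C#N`. The step drawn here, read from left to right, is a 1,3-dipolar cycloaddition of a nitrile imine to an alkene. The nitrile imine `[CH:1]#[N+:9][NH-:5]` is a chain of three atoms: C1, N9 and N5. C1 carries one hydrogen and no other group, and a triple bond joins it to N9. N9 carries the formal positive charge and bears no hydrogen. N5 stands at the other end of the chain, joined to N9 by a single bond, and it carries one hydrogen and the formal negative charge. The alkene `C/[CH:2]=[CH:3]\C#N` has its double bond between C2 and C3. C2 carries a methyl group and one hydrogen, while C3 carries a cyano group and one hydrogen. As drawn, the methyl group and the cyano group stand on the same side of that double bond.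

Two bonds form between the partners. C1-C3 forms and joins the hydrogen-bearing carbon of the nitrile imine to the alkene carbon with the cyano group. N5-C2 forms and joins the hydrogen-bearing nitrogen to the alkene carbon with the methyl group. C3-C2 drops to a single bond. C1-N9 is drawn as a triple bond on the left and as a double bond on the right, and N9-N5 is drawn as a single bond on both sides. No hydrogen moves between atoms, and every atom of the two partners stays in the product. The product `C[C@@H:2]1[NH:5][N:9]=[CH:1][C@@H:3]1C#N` is a five-membered ring that runs from C2 through N5, N9, C1 and C3 back to C2, and it carries no formal charge. In this ring the two nitrogens are neighbours, N5 keeps its hydrogen, and C1 keeps its hydrogen. The methyl group stays on C2 and the cyano group stays on C3, where its carbon-nitrogen triple bond is drawn unchanged. C2 and C3 are drawn with defined configurations. At the saddle point the reacting atoms C1, N9, N5, C2 and C3 form a ring of five atoms. How far along the path from the two partners to the product does that saddle point lie?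

A bond's progress is the share made of its change in Wiberg bond order from end to end of the path; the energies, electronic, in the gas phase, at B3LYP-D3(BJ)/def2-SVP, count from the complex of the two partners. 12.7 kcal/mol is the barrier, -49.3 kcal/mol the reaction energy. At the saddle point C1-C3 measures 2.36 Å (bond order 0.24) and N5-C2 measures 2.27 Å (bond order 0.28). On the mean the two forming bonds have come 27% of their way at the saddle point; the 273 steps of its class computed alike show a median of 23%, eight of ten between 19% and 26%: this step lies at the upper edge of that span, within a point of its end. Cut in two at their median reaction energy, -56.0 kcal/mol, these steps part so: the more downhill half has its saddle points at a median of 22%, the other half at 25%: in this class the bonds have come less far at the saddle points of the more downhill steps; this step is of the less downhill half. Three classes computed alike, in the order of their median reaction energies, each with that median and with the median of how far the bonds have come at its saddle points: this step's class, 273 steps: -56.0 kcal/mol, 23%; a transfer of two hydrogens from an amine borane to an imine, 36 steps: -19.1 kcal/mol, 38%; a retro-hetero-Diels-Alder loss of carbon dioxide from a 3,6-dihydro-2-pyranone to a diene, 409 steps: -0.4 kcal/mol, 53%. Eight of ten or more of the steps of this step's class keep within 4 points of its median; allow for as much on a next step of the class; less far the more downhill that next step is.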